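`CO[c:1]1ccc(N/C(O)=C2\C(=O)OC(=O)C(C(C)=O)=C2O)c[c:7]1[NH:5][C:4](=[O:2])[CH3:3]`

At the far end of this drawing sits a six-membered ring with a ring oxygen flanked by carbonyl carbons, and its other carbons carry an acetyl group and a hydroxyl. An exocyclic carbon bearing its own hydroxyl leaves that ring and reaches through an amine nitrogen to a benzene ring. On the benzene ring, a methoxy group stands on C1, opposite the carbon holding that amine, and the neighbouring ring carbon C7 carries N5. N5 holds H5 and the acetyl carbon C4, and C4 holds O2 and the methyl C3. That last stretch is the moving part. The motion is a rotation about the carbon-nitrogen bond of an N-aryl amide. The side of O2 is held by H5 before the turn and by C7 after the turn. OrbMol v2, a neural network potential, gave the structures and energies.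

The forecaster, given only the drawing and the motion, read C4-N5 as the partial double bond of a secondary anilide and took this for a cis-to-trans amide isomerisation. Before the turn it saw the aryl ring on the same side as the methyl C3, forced out of the amide plane and losing conjugation, which is the less favoured amide geometry. After the turn it saw the usual arrangement, with the ring free to lie nearly flat, H5 able to touch the neighbouring methoxy oxygen and O2 gaining a weak attraction to the ortho ring hydrogen, and it judged the end clearly lower, by more than in a plain anilide. For the barrier it reasoned that the nitrogen lone pair's donation into the carbonyl must break, that the aryl group already competes for that lone pair, and that at the saddle the pair can partly shift to the ring. It then took a gas-phase barrier from the more stable form and subtracted the energy gap, as this climb begins from the higher form. At the saddle it pictured C4-N5 losing its double-bond character and stretching toward a carbon-nitrogen single bond to a carbonyl carbon.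

The zero is the starting form, the scale gas-phase electronic energy. The calculation gives a climb of 10.6 kcal/mol to the saddle point. Only one starting conformer was followed. The second minimum sits 5.8 kcal/mol below the first, leaving a barrier of 16.4 kcal/mol for the way back. On the barrier the forecaster said 13.0 kcal/mol, which is 2.4 kcal/mol too high. On end minus start the forecaster said -5.0 kcal/mol, which is 0.8 kcal/mol too high.

C4-N5 reads 1.45 Å at the saddle point, against 1.39 Å before the turn and 1.38 Å after the turn. The forecast of 1.44 Å for the axis at the saddle point was 0.01 Å too short. The total of the bond angles around N5 reads about 340° at the saddle point, against 359° before the turn and 357° after the turn. At the saddle point the torsion angle O2-C4-N5-H5 comes to 64°; it is about 10° before the turn and about 165° after the turn. The torsion O2-C4-N5-C7 goes from about 175° before the turn to -67° at the saddle point and to about 5° after the turn. At the saddle point H5 and C7 straddle the carbonyl plane and lean toward O2. C7-N5 turns as well on the way: the departure from flat about C7-N5 moves from about 35° through about 25° at the saddle point to about 35°. After the turn the aryl ring in this conformer is thus further from flat than the forecaster expected. Only one of the two ways over the top was computed. Before the turn C4-C3 is 1.51 Å, at the saddle point 1.50 Å, after the turn 1.51 Å. The potential was fitted to ωB97M-V/def2-TZVPD.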